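Which of the two molecules hands electrons to the other on the way to the new ring?

The step as drawn: `COc1cccc([C:3]#[N+:5][CH2-:6])c1.N#CC[N:9]=[CH2:7]>>COc1cccc([C:3]2=[N:5][CH2:6][N:9](CC#N)[CH2:7]2)c1`. As drawn, from left to right, this step is a 1,3-dipolar cycloaddition of a nitrile ylide to an imine. Partner A is `[CH2-:6][N+:5]#[C:3]c1cccc(OC)c1`, which bears C3, N5 and C6, and partner B is `[CH2:7]=[N:9]CC#N`, which bears C7 and N9.

Reading the drawing: partner A has a formal positive charge on N5 and a formal negative charge on the methylene end C6, and C3 carries the benzene ring with its methoxy group. Partner B has a methylene end, C7, doubly bonded to N9, and N9 carries the cyanomethyl group. Two bonds form, C3-C7 and C6-N9, while C3-N5 drops from a triple to a double bond and C7-N9 drops to a single bond. The product holds a five-membered ring with two nitrogens in it.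

So what is open: how long are the new contacts at the saddle point, how far has each come, and what does each partner pay to get there?

The optimised saddle point has 2.19 Å for C3-C7 and 2.55 Å for C6-N9 at the transition state. The finished ring has C3-C7 measuring 1.52 Å at the product end of the path and C6-N9 measuring 1.47 Å.

How far has each bond come? Bond orders are Wiberg bond orders in the IAO basis and charges are IAO charges, at B3LYP-D3(BJ)/def2-SVP. In the calculation, C3-C7 has covered 33% of the way to its product bond order at the transition state, and C6-N9 has covered 20% of the way to its product bond order. Of the bonds present in the partners, the same structure shows a C7-N9 bond order of 1.64 and a C6-N5 bond order of 1.52. Placing it on the path, on average the two forming bonds stand at 26% of their change in bond order, and this is an early transition state.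

Now the electrons. As for the flow between the molecules, partner A has given up 0.22 e of charge at the transition state, and partner B has taken up 0.22 e of charge at the transition state. Atom by atom, the calculation has a charge of -0.10 e on C3 at the reactant end of the path and a charge of 0.09 e on C3 at the transition state. For the nitrogen of partner B it has a charge of -0.25 e on N9 at the reactant end of the path and a charge of -0.34 e on N9 at the transition state.

Energies next: the level is ωB97M-V/def2-TZVP//B3LYP-D3(BJ)/def2-SVP in the gas phase, the energies are given in electronic energy and a barrier is counted from the complex of the two partners, unless something else is named. The frontier orbitals offer two routes across, and the gap from the HOMO of partner B to the LUMO of partner A at B3LYP-D3(BJ)/def2-SVP, 6.2 eV, is larger than the gap from the HOMO of partner A to the LUMO of partner B at B3LYP-D3(BJ)/def2-SVP, 4.5 eV.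

What does it take to bend each partner into shape? The electronic distortion energy of partner B at B3LYP-D3(BJ)/def2-SVP in the gas phase, 6.4 kcal/mol, is smaller than that of partner A, 11.3 kcal/mol. Against that cost stands an electronic interaction energy of -20.3 kcal/mol between the two distorted partners at the transition state at B3LYP-D3(BJ)/def2-SVP in the gas phase.

How high is the climb? The calculation gives a 9.4 kcal/mol barrier at ωB97M-V/def2-TZVP//B3LYP-D3(BJ)/def2-SVP in the gas phase, in electronic energy, above the complex of the two partners.

The step ends with a reaction energy of -62.4 kcal/mol at ωB97M-V/def2-TZVP//B3LYP-D3(BJ)/def2-SVP in the gas phase, in electronic energy, between the minima at the two ends of the path.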